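`FC(F)(F)CC[S@H+:3][SiH2-:9]`

Look first at what hangs on the two reacting atoms: sulfur S3 carries a chain of two methylene carbons capped by a trifluoromethyl group, and silicon Si9, bonded to S3, carries two hydrogens. The reaction as drawn is `FC(F)(F)CC[S@H+:3][SiH2-:9]>>FC(F)(F)CC[S:3][SiH3:9]`. The step drawn here, read from left to right, is a shift of a hydrogen from sulfur to silicon in the Lewis adduct of a silylene with a single thiol molecule, the second half of the insertion into the S-H bond, computed in the gas phase. On the left, the adduct has three partners on S3: the methylene end of the chain, Si9 and H3. S3 bears a formal plus charge and Si9 a formal minus charge, and the adduct as a whole is neutral. On the right stands a neutral molecule with no formal charges: S3 has two partners, the methylene end of the chain and Si9, and Si9 has three hydrogens, the former H3 among them. The new bond on the product side is Si9-H3. The bond that is gone is S3-H3. The comparison is of electronic energies in the gas phase; reaction energies are differences between the reactant and the product, each at its lowest located minimum; one set of geometries, optimised at B3LYP-D3(BJ)/def2-SVP, serves both levels. For this step the calculation gives a reaction energy of -43.8 kcal/mol at B3LYP-D3(BJ)/def2-SVP and of -45.4 kcal/mol at ωB97M-V/def2-TZVP: the reaction energy shifts by -1.6 kcal/mol. In this class, with 141 steps counted, the median shift is -1.7 kcal/mol, with eight of ten between -2.5 kcal/mol and -0.9 kcal/mol; this step, one of those counted, lies inside that span. On a further step of the class, the class's rule gives that step's reaction energy at ωB97M-V/def2-TZVP as the one at B3LYP-D3(BJ)/def2-SVP less 1.7 kcal/mol, usually to within 0.8 kcal/mol, as far as that span reaches from the median; the margin tells how well the one level can stand in for the other in this class, not how accurate either is. Worked on this step, -43.8 kcal/mol less 1.7 kcal/mol makes -45.5 kcal/mol, where ωB97M-V/def2-TZVP gives -45.4 kcal/mol; the two values lie 0.1 kcal/mol apart, inside the margin; without the median shift the two values lie 1.6 kcal/mol apart.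

How often such an estimate holds was counted on some computed cases of the class; for further cases it may hold less often.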